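The reaction as drawn is `COc1cccc([C:9]#[N+:4][CH-:7]/[C:8](C)=[N:3]/C)c1>>COc1cccc(-[c:9]2[n:3](C)[c:8](C)[cH:7][n:4]2)c1`. As drawn, from left to right, this step is a ring closure of a C-imidoyl nitrile ylide to an imidazole. In the reactant, C9 carries a meta-methoxyphenyl group and is triply bonded to N4, which bears a formal positive charge. N4 is joined to C7, a carbon with one hydrogen and a formal negative charge. C7 is bonded to C8, which carries a methyl group and is doubly bonded to N3, and N3 bears a methyl group of its own. The reactant therefore holds an open chain of five atoms, with C9 at one end and N3 at the other. The one bond that forms is C9-N3, which joins the carbon bearing the aryl group to the nitrogen bearing the methyl group. This bond closes a five-membered ring of three carbons and two nitrogens. Written with localised bonds, the ring of the product has a double bond at C9-N4, a double bond at C7-C8 and a single bond at C8-N3. In that ring, N3 is bonded to C9, C8 and its methyl carbon, whereas N4 has C9 and C7 as its two neighbours. The product is drawn with no formal charge on any atom.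

Barriers are told in electronic energy, at B3LYP-D3(BJ)/def2-SVP; the structures are the gas-phase ones throughout, and a solvent model is laid on them in single-point calculations; barriers are heights above the reactant at its lowest located minimum. This step's barrier stands at 1.3 kcal/mol in the gas phase and at 1.9 kcal/mol in a conductor-like polarizable continuum model of acetonitrile; that makes a shift of +0.6 kcal/mol. Across the 64 steps counted in this class, eight of ten shifts lie from +0.4 kcal/mol to +1.3 kcal/mol, around a median of +0.9 kcal/mol; this step belongs to those counted and lies within that span. With a further step of the class in view, to get the barrier in the conductor-like model of acetonitrile, add 0.9 kcal/mol to the one in the gas phase; the margin that goes with the estimate is 0.5 kcal/mol, the farthest that the span runs from its median; what the margin covers is the shift's spread among the counted steps, not a model's error; the margin of this class is larger than half of its median shift (0.5 kcal/mol against 0.9 kcal/mol): in eight of ten counted steps the barrier shifts the same way, by +0.4 kcal/mol at one end and +1.3 kcal/mol at the other. Carried out on this step, the rule gives 1.3 kcal/mol plus 0.9 kcal/mol, that is 2.2 kcal/mol, and the calculation in the conductor-like model of acetonitrile has 1.9 kcal/mol, so that 0.3 kcal/mol lies between the two, inside the margin; without the 0.9 kcal/mol of the rule the gap is 0.6 kcal/mol.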